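`CCCc1ccc([C:6](CCC(=O)N[C@H]2CCOC2=O)=[O:5])cc1.[RuH2:1]<-1<-2(<-[C-]#[O+])<-[NH:3](CC[P]1(C)C)CC[P]2(C)C`

The groups next to the metal come first: a pair of hydrides, one of them named H1, and the nitrogen N3, which bears the hydrogen H3. The whole step reads as follows: `CCCc1ccc([C:6](CCC(=O)N[C@H]2CCOC2=O)=[O:5])cc1.[RuH2:1]<-1<-2(<-[C-]#[O+])<-[NH:3](CC[P]1(C)C)CC[P]2(C)C>>CCCc1ccc([C@H:6](CCC(=O)N[C@H]2CCOC2=O)[O-:5])cc1.[RuH+:1]<-1<-2(<-[C-]#[O+])<-[P](C)(C)CC[NH:3]1CC[P]2(C)C`

In the starting complex Ru1 holds carbon monoxide and an amine pincer with two dimethylphosphino arms. Ethylene bridges join N3 to each phosphorus arm, and these bridges close chelate rings at the metal. In kind, the step is a hydride transfer from ruthenium to a carbonyl carbon, which gives an ion pair. As drawn, C6-H1 forms, and Ru1-H1 breaks. The second partner is a ketone: C6 is bonded to O5, to an aryl ring with a propyl group at its para position, and to a chain that ends in an amide of a lactone ring. The propyl group and the lactone ring stay untouched in the drawing. In the end form, C6 is a stereocentre carrying the former H1, O5 is an alkoxide with a negative charge, and the metal carries a positive charge. OrbMol v2 (a neural network potential) yielded both energies and geometries.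

The labels to watch are H1, H3 and O5, and the drawing leaves several matters open. Do the partners begin apart or as one unit? How far has H1 travelled between Ru1 and C6 at the top of the climb? Does H1 lose all contact with Ru1 by the end? Does H3 leave N3 for O5, and do the ions part? How tall is the climb, and does the step run downhill overall?

The answers follow in order. The two drawn molecules form one complex at the start. At the saddle point C6-H1 measures 1.67 Å, and at the saddle point Ru1-H1 measures 1.75 Å. At the transition state O5···H3 stands at 1.87 Å, and N3-H3 reads 1.03 Å at the saddle point. At the saddle point O5-C6 measures 1.25 Å, and at the transition state Ru1-N3 is 2.19 Å. The angle Ru1-H1-C6 is 140° in the transition state, and the angle N3-H3-O5 is 155° in the transition structure. The drawing leaves it out, but at the end H1 is still held by Ru1 as well. At the end H3 is still on N3 and holds O5, and the two ions lie together as a pair. No bond lengths are given for the start and the end, as too few were checked.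

OrbMol v2 imitates ωB97M-V/def2-TZVPD, and a small network trained at that level on similar steps corrected its electronic energies. Zero-point energy is not part of the electronic energies, and a hydrogen moves in this step. The measure is gas-phase electronic energy, from the starting minimum. The step takes a climb of 4.2 kcal/mol to the saddle point. A single conformer and arrangement of the partners was followed, and a lower one may exist. Counted from the start, the final form is 2.4 kcal/mol lower, which leaves an activation barrier of 6.6 kcal/mol for the way back. Only this one step of the cycle was calculated.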